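In `COC(=O)CC[CH:3]=[O+:5][BH-:7](C)C>>COC(=O)CC[CH2:3][O:5][B:7](C)C`, the bond to be made is H7-C3 and the bond to be broken is B7-H7. As drawn, from left to right, this step is a hydride shift from boron to carbon in the Lewis adduct of a borane and a carbonyl compound. The left side is one molecule, `COC(=O)CC[CH:3]=[O+:5][BH-:7](C)C`, neutral overall and drawn with two formal charges: a positive charge on O5 and a negative charge on B7. Its carbonyl part is a chain of four carbons with a methyl ester group at one end and the carbon C3 at the other, two methylene groups lying between the ester carbon and C3. Its borane part is dimethylborane, bound through B7 to O5. The right side is again one molecule, `COC(=O)CC[CH2:3][O:5][B:7](C)C`, a methyl ester whose chain ends in a borinic ester, and it is drawn with no formal charge on any atom. At B7 the drawn reactant has four neighbours, namely H7, O5 and two methyl carbons; the drawn product has three, with H7 gone. C3 carries one hydrogen on the left and, with the former H7, two on the right. The double bond C3-O5 drops to a single bond, which leaves O5 with two bonds in place of three. Each reaction energy is the difference between the reactant and the product, each at its lowest located minimum: what the product side has, less what the reactant side has; geometries, harmonic frequencies and energies are all computed at B3LYP-D3(BJ)/def2-SVP in the gas phase; the class is one in which one molecule becomes another; 298.15 K, every species an ideal gas at 1 atm. This step's reaction energy is -44.8 kcal/mol in electronic energy and -41.0 kcal/mol in free energy: a correction of +3.8 kcal/mol. The entropy term alone comes to +1.3 kcal/mol: as many molecules leave as entered, and what changes is mostly vibration; the remaining +2.5 kcal/mol of the correction comes from zero-point energy and thermal enthalpy. Over all 14,077 computed steps in which one molecule becomes another, whatever their class, none larger than 26 non-hydrogen atoms, 0.0 kcal/mol is the median correction, and from -1.7 kcal/mol to +2.8 kcal/mol lie four in five; where no class is known, nothing is added to the electronic reaction energy; keep a margin of 2.8 kcal/mol. +2.8 kcal/mol is the median correction of 253 counted steps of this one class; four in five of them lie from +1.7 kcal/mol to +3.7 kcal/mol; this step lies over that range. On a further step of the class the estimate of the reaction energy in free energy is its electronic reaction energy plus 2.8 kcal/mol, give or take 1.1 kcal/mol (how far that range reaches from its median); such a margin covers the correction alone and says nothing of how accurate either reaction energy is. Here the rule by the count of molecules leaves -44.8 kcal/mol as it stands, and the calculation gives -41.0 kcal/mol: a gap of 3.8 kcal/mol, outside that rule's margin of 2.8 kcal/mol. With the class's median instead, -44.8 kcal/mol plus 2.8 kcal/mol makes -42.0 kcal/mol, 1.0 kcal/mol away from the computed -41.0 kcal/mol, inside the class's margin of 1.1 kcal/mol; of the two the class's rule lands nearer; a step beyond the end of the class's range that lies nearer the median can still lie inside the class's margin, which is that range's longer side.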